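On the board we have `C[N+:7](C)([O-:9])[CH2:6]/[CH:2]=[CH:5]/c1cccnc1>>C[N:7](C)[O:9][C@H:5](c1cccnc1)[CH:2]=[CH2:6]`, and two bonds carry the story: C5-O9 forms and C6-N7 breaks. As drawn, from left to right, this step is a [2,3]-Meisenheimer rearrangement of an allylic amine oxide.

Let us read the structures slowly. N7 holds two methyl groups and O9, with a formal positive charge on the nitrogen and a formal negative charge on the oxygen. C6 is the methylene end attached to N7, and C5 is the alkene carbon that bears the pyridine ring. Across the step, C5-C2 drops to a single bond and C2-C6 rises to a double bond. In the product the nitrogen is neutral, the oxygen links it to C5, and C5 is a stereocentre.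

The saddle point and the minima on both sides were optimised at B3LYP-D3(BJ)/def2-SVP, in gas phase; the other two levels are single points on those geometries. How high is the barrier at the geometry's own level? What do the other levels give for this one saddle point? And by how much does each differ from the geometry's own level?

For the numbers, unless something else is named, an energy here is an electronic energy at B3LYP-D3(BJ)/def2-SVP in the gas phase and a barrier is counted from the reactant at its lowest located minimum. The calculation finds a barrier of 9.3 kcal/mol at B3LYP-D3(BJ)/def2-SVP in the gas phase, in electronic energy, above the reactant at its lowest located minimum for this step. A first single point on those structures gives a barrier of 12.0 kcal/mol at B3LYP/6-31G(d)//B3LYP-D3(BJ)/def2-SVP in the gas phase, in electronic energy, above the reactant at its lowest located minimum. The second single point returns a barrier of 12.4 kcal/mol at PBE0-D3(BJ)/def2-SVP//B3LYP-D3(BJ)/def2-SVP in the gas phase, in electronic energy, above the reactant at its lowest located minimum.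

Now the product end of the path. The geometry's own level yields a -13.6 kcal/mol reaction energy at B3LYP-D3(BJ)/def2-SVP in the gas phase, in electronic energy, between the reactant and the product, each at its lowest located minimum. From the first single point we read a -12.5 kcal/mol reaction energy at B3LYP/6-31G(d)//B3LYP-D3(BJ)/def2-SVP in the gas phase, in electronic energy, between the reactant and the product, each at its lowest located minimum. The second one brings a -13.3 kcal/mol reaction energy at PBE0-D3(BJ)/def2-SVP//B3LYP-D3(BJ)/def2-SVP in the gas phase, in electronic energy, between the reactant and the product, each at its lowest located minimum.

Back to the saddle point, with the levels in the same order. In electronic energy in the gas phase, the change from B3LYP-D3(BJ)/def2-SVP to B3LYP/6-31G(d)//B3LYP-D3(BJ)/def2-SVP raises the barrier, counted from the reactant at its lowest located minimum, by 2.7 kcal/mol. For the second single point, in electronic energy in the gas phase, the change from B3LYP-D3(BJ)/def2-SVP to PBE0-D3(BJ)/def2-SVP//B3LYP-D3(BJ)/def2-SVP raises the barrier, counted from the reactant at its lowest located minimum, by 3.1 kcal/mol. Outside that comparison, ωB97M-V/def2-TZVP, which benchmarks usually find more accurate, gives this step a barrier of 20.3 kcal/mol on the same geometries.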